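Which bonds have to be made and broken in `C1CC1C[C:9](=[O:7])[CH2:1][SiH3:4]>>C1CC1C[C:9]([O:7][SiH3:4])=[CH2:1]`, and what sits at the reacting atoms on each side? The step drawn here, read from left to right, is a 1,3-shift of a silyl group from carbon to oxygen. Si4-O7 has to be made and Si4-C1 has to be broken. The left side, `[O:7]=[C:9]([CH2:1][SiH3:4])CC1CC1`, is a ketone: C9 carries O7 by a double bond, and its other two neighbours are C1 and the methylene carbon of a cyclopropylmethyl group. C1 is a methylene carbon with two hydrogens, and its remaining bond goes to Si4, a silicon bearing three hydrogens. The right side, `[CH2:1]=[C:9](CC1CC1)[O:7][SiH3:4]`, is a silyl enol ether. In it C1-C9 rises to a double bond, with C1 now a terminal methylene carbon. C9-O7 drops to a single bond, and Si4 is the other partner of O7. Reaction energies are differences between the reactant and the product, each at its lowest located minimum; one set of geometries, optimised at B3LYP-D3(BJ)/def2-SVP, serves both levels; the comparison is of electronic energies in the gas phase. The reaction energy of this step is -5.2 kcal/mol at B3LYP-D3(BJ)/def2-SVP, -7.9 kcal/mol at B3LYP-D3(BJ)/def2-TZVP; the shift is -2.7 kcal/mol. Over 203 counted steps of this class, the shift has its median at -2.5 kcal/mol; -3.3 kcal/mol to -1.8 kcal/mol holds eight of ten; among those counted, this step lies inside that span. With a further step of this class in hand, its reaction energy at B3LYP-D3(BJ)/def2-SVP less 2.5 kcal/mol stands for the one at B3LYP-D3(BJ)/def2-TZVP, with a margin of 0.8 kcal/mol, that span's farthest reach from its median; the margin tells how well the one level can stand in for the other in this class, not how accurate either is. On this step: -5.2 kcal/mol less 2.5 kcal/mol gives -7.7 kcal/mol; the calculation at B3LYP-D3(BJ)/def2-TZVP has -7.9 kcal/mol, a gap of 0.2 kcal/mol, inside the margin.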